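The bonds to be made and broken are read from the reaction as drawn: `C/[N:5]=[N+:7](\C)[N-:8]C(=O)C(F)(F)F.COC(=O)O[CH:4]=[CH2:3]>>COC(=O)O[C@@H:4]1[N:8](C(=O)C(F)(F)F)[N:7](C)[N:5](C)[CH2:3]1`. The step drawn here, read from left to right, is a 1,3-dipolar cycloaddition of an azimine to an alkene. Two bonds form, N5-C3 and N8-C4. N5-N7 drops to a single bond, and C3-C4 drops to a single bond. The azimine is a chain of three nitrogens, N5, N7 and N8. N5 is joined to N7 by a double bond and bears a methyl group. The middle atom N7 carries the formal positive charge and a second methyl group. N8 carries the formal negative charge and a trifluoroacetyl group, attached through its carbonyl carbon. The alkene is methyl vinyl carbonate: C3 is its methylene end, and C4 bears the methoxycarbonyloxy group through oxygen. The product is a saturated ring of five atoms, N5, N7, N8, C4 and C3, with the three nitrogens in a row. Neither formal charge remains there, and each of the three nitrogens bears three bonds to other heavy atoms. C3 is now a ring methylene, and C4 is a stereocentre with one configuration drawn, bonded to hydrogen, to the carbonate oxygen, to N8 and to C3. At the saddle point the reacting atoms form a ring of five atoms, and the arrangement with respect to the methoxycarbonyloxy group is exo. Barriers are heights above the separated molecules; nothing was optimised in a solvent model: the gas-phase geometries are kept, and the energy in such a model is computed on them as they are; the level is B3LYP-D3(BJ)/def2-SVP throughout, and the kind of energy is electronic. In the gas phase this step's barrier is 4.0 kcal/mol; in a conductor-like polarizable continuum model of toluene it is 6.2 kcal/mol: a change of +2.2 kcal/mol. Among the steps counted for the class, 205 in all, eight of ten shifts lie from +1.0 kcal/mol to +3.5 kcal/mol, around a median of +2.3 kcal/mol; this step is one of the counted; it lies within that span. As for a further step of this class, add 2.3 kcal/mol to the value in the gas phase, and the result estimates that step's barrier in the conductor-like model of toluene, in most cases within 1.3 kcal/mol, the span's greatest distance from the median; that margin is on the change of medium alone; more than half of the median shift is margin here (1.3 kcal/mol of 2.3 kcal/mol): the direction carries to a further step, the size much less so. Taking this step as the case, 4.0 kcal/mol plus 2.3 kcal/mol is 6.3 kcal/mol; in the conductor-like model of toluene the calculation finds 6.2 kcal/mol, so that 0.1 kcal/mol lies between the two, inside the margin; the barrier in the gas phase, left as it is, lies 2.2 kcal/mol from the value computed in the conductor-like model of toluene.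

How often such an estimate holds was counted on some computed cases of the class; for further cases it may hold less often.

B3LYP-D3(BJ)/def2-SVP puts this step's gas-phase barrier too low: on the same geometries ωB97M-V/def2-TZVP gives 11.9 kcal/mol.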